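`C[C:7](N)([O:3]O)[CH:5](N)[OH:2]`

How far does the barrier of this step differ between two levels of theory, does the step go with the others of its class, and what is to be allowed for on a next step of that class? On C7 of the reactant `C[C:7](N)([O:3]O)[CH:5](N)[OH:2]` sit a methyl group, an amino group and, through O3, a hydroperoxy group; on its neighbour C5 sit a hydrogen, an amino group and, through O2, a hydroxyl group. The product is `C[C:7](N)([OH:2])[CH:5](N)[O:3]O`. This step is classed by the bonds that change in it: two carbon-oxygen bonds form and two carbon-oxygen bonds break; the other members are steps that start from one molecule, taken from two public data sets and computed anew, that share this pattern. In the steps of one class the same bonds change and the same ones share an atom; the members have at most 9 non-hydrogen atoms. The reactant is a single neutral open-chain molecule of three carbons, an alcohol and a hydroperoxide at once, with no formal charge on any atom. Between the two adjacent carbons, the two oxygen substituents change places. C7-O3 breaks and C5-O2 breaks; C7-O2 forms and C5-O3 forms. At the saddle point the reacting atoms form a ring of four atoms, C7, O3, C5 and O2 in that order, and each side of that ring is one of the four changing bonds. New in the product are a hydroxyl group on C7, attached by O2, and a hydroperoxy group on C5, attached by O3. Reactant and product are isomers. Geometries from B3LYP-D3(BJ)/def2-SVP; on them electronic energies in the gas phase, barriers from the minimum at the reactant end of the path. 70.2 kcal/mol at M06-2X/def2-TZVP, 65.3 kcal/mol at ωB97M-V/def2-TZVP: this step's barrier moves by -4.9 kcal/mol between the two. Of its class 127 steps are computed alike: for them that move has a median of -5.4 kcal/mol, and eight of ten lie between -6.3 kcal/mol and -3.8 kcal/mol: this step lies inside that span. Take the barrier at M06-2X/def2-TZVP of a next step computed alike and add the median of its class; the barrier at ωB97M-V/def2-TZVP should lie within 1.6 kcal/mol of that: eight of ten or more of the counted steps lay inside. Taken as it is, this step's barrier at M06-2X/def2-TZVP misses the one at ωB97M-V/def2-TZVP by 4.9 kcal/mol; with the median added the sum reads 64.8 kcal/mol and misses by 0.5 kcal/mol: within the allowance. This step belongs to the 127 steps counted.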